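Which bonds have to be made and which broken, and between which labelled atoms, in `CC[C:6]1=[CH:1][CH:3]=[CH:5]C1.N#C[C:9]#[CH:4]>>CC[C@:6]12C[C@H:5]([CH:3]=[CH:1]1)[CH:4]=[C:9]2C#N`?

As drawn, from left to right, this step is a Diels-Alder reaction with an alkyne as the dienophile.

Two bonds form, C6-C9 and C5-C4, and no bond breaks. Each new bond joins an end of the diene to an end of the alkyne.

What are the two molecules? The diene `CC[C:6]1=[CH:1][CH:3]=[CH:5]C1` is a five-membered carbon ring: C6, C1, C3 and C5 are four of its atoms, and an unlabelled methylene carbon closes the ring between C5 and C6. Its two double bonds are C6-C1 and C3-C5, and the single bond C1-C3 links them. The alkyne `N#C[C:9]#[CH:4]` carries its triple bond between C9 and C4.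

What sits at the reacting atoms? C6 bears an ethyl group and the methylene carbon. C1 and C3 bear one hydrogen each. C5 bears one hydrogen and the methylene carbon. On the alkyne, C9 bears the cyano group and C4 bears one hydrogen.

What becomes of the bonds already there? C6-C1 drops to a single bond, and so does C3-C5. C1-C3 rises to a double bond. C9-C4, triple as drawn, is a double bond in the product.

How are the reacting atoms arranged at the saddle point? There C6, C1, C3, C5, C4 and C9 form a ring of six atoms.

What is new in the product `CC[C@:6]12C[C@H:5]([CH:3]=[CH:1]1)[CH:4]=[C:9]2C#N`? It is bicyclic: C6 and C5 are bridgeheads, linked by the methylene carbon, by the C1-C3 double bond and by the C9-C4 double bond. C6 now bears four carbon neighbours, one of them in the ethyl group, and the cyano group stands on the alkene carbon C9.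

B3LYP-D3(BJ)/def2-SVP, gas phase, for energies, geometries and harmonic frequencies alike; in this class two molecules meet at the saddle point, and both barriers count from the separated molecules.

Zero-point energy is what a molecule's vibrations keep at absolute zero; a barrier takes in its change from starting point to saddle point.

A correction of +1.2 kcal/mol leads from 7.4 kcal/mol in electronic energy to 8.6 kcal/mol with zero-point energy.

Over 78 counted reactions of the class: a median of +1.0 kcal/mol, +0.6 kcal/mol to +1.2 kcal/mol for four in five.

What to try on a further reaction of the class: add 1.0 kcal/mol, allow a margin of 0.4 kcal/mol; at least four cases in five stayed inside that.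

For this reaction the sum is 8.4 kcal/mol, the computed barrier 8.6 kcal/mol: a gap of 0.2 kcal/mol, inside the margin.

How often such an estimate holds was counted on some computed cases of the class; for further cases it may hold less often.

On the same geometries the more reliable ωB97M-V/def2-TZVP gives this step an electronic barrier of 16.0 kcal/mol.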